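`NC(=O)[c:6]1o[n:1][c:7](N)[cH:5]1`

The smallest ring that the reaction closes has three members: C6, N1 and the ring oxygen that already joins them. In the reactant `NC(=O)[c:6]1o[n:1][c:7](N)[cH:5]1` these atoms belong to a five-membered heterocycle, where the oxygen sits between C6 and N1, and the remaining positions are taken by C7 and C5. C6 carries the carboxamide group, C7 carries the amino group, and C5 bears a hydrogen. In the product `NC(=O)[C:6]12O[N:1]1[C:7](N)=[CH:5]2` a new bond, C6-N1, closes across the ring. The five-membered cycle is thereby divided into a three-membered ring of C6, N1 and oxygen and a four-membered ring of C6, N1, C7 and C5, the two sharing the new bond. The drawn structures also relocate the double bonds. C6-C5 drops to a single bond, C7-C5 rises to a double bond, and C7-N1 drops to a single bond. Only one bond forms, and none breaks.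

Three questions are open for this case. How high does the energy stand along such a contraction? Where on the path does the transition state lie? Do the changes in bonding proceed in one stage or in several?

Two conventions are needed for what comes next. For the bonding, the charges are IAO charges and the bond orders are of Wiberg's kind, in the IAO basis. For the energies, unless something else is named, an energy here is an electronic energy at B3LYP-D3(BJ)/def2-SVP in the gas phase, and a barrier is counted from the minimum at the reactant end of the path.

On the matter of staging, along the path the bonds change in one stage. The contact to watch along the path is the one between the carbon bearing the carboxamide group and the ring nitrogen. The location of the saddle point is settled directly: the transition state lies at 24% of the stretch of the path in which the bonds change, and judged by how far the bond changes have come, the transition state is early. The computed path has a barrier in electronic energy above the minimum at the reactant end of the path at B3LYP-D3(BJ)/def2-SVP in the gas phase that comes to 91.4 kcal/mol. A single-point treatment on the same geometries returns a barrier in electronic energy above the minimum at the reactant end of the path at ωB97M-V/def2-TZVP//B3LYP-D3(BJ)/def2-SVP in the gas phase that comes to 88.9 kcal/mol.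

Beyond the saddle point, the quantities of interest remain the separation of the two atoms, the bond order between them and the energy that accompanies them. For the new bond itself, C6-N1 reaches half of its change at 33% of the stretch of the path in which the bonds change. Near the middle of the stretch the calculation locates the following situation: 51% into the stretch of the path in which the bonds change, the electronic energy at B3LYP-D3(BJ)/def2-SVP in the gas phase stands at 87.8 kcal/mol above the minimum at the reactant end of the path; C6-N1 is 1.75 Å long (bond order 0.67).

What remains to be examined is the end of the stretch, where the bicyclic skeleton of the product is in place; the questions there are what length the new bond has and where the energy stands relative to the starting heterocycle. In the computed path, 100% into that stretch the energy stands at 75.7 kcal/mol; C6-N1 is 1.54 Å long (bond order 0.88).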